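Start with the groups on the reacting atoms, as drawn in `C[C:4](=[O:7])[C:2](C(F)F)=[C:3]=[O:10].[CH2:1]=[O:5]>>C[C:4]1=[C:2](C(F)F)[C:3](=[O:10])[O:5][CH2:1][O:7]1`. The step drawn here, read from left to right, is a [4+2] cycloaddition of an alpha-oxoketene with a carbonyl compound to a 1,3-dioxin-4-one. The left side holds two molecules. In `C[C:4](=[O:7])[C:2](=[C:3]=[O:10])C(F)F`, the atoms C2, C3 and O10 make up the ketene unit, and C3 is its central carbon, with nothing attached beyond C2 and O10. C2 bears a difluoromethyl group, a carbon with two fluorines and one hydrogen, and an acetyl group. The carbonyl carbon of that acetyl group is C4, with O7 as its oxygen and a methyl group as its other substituent. The second molecule is formaldehyde, `[CH2:1]=[O:5]`, in which C1 is a methylene end doubly bonded to O5. The right side holds one molecule, `C[C:4]1=[C:2](C(F)F)[C:3](=[O:10])[O:5][CH2:1][O:7]1`, with a six-membered ring. The ring runs C4, C2, C3, O5, C1, O7 and back to C4. Two bonds are new: O7-C1 joins the acetyl oxygen to the formaldehyde carbon, and C3-O5 joins the ketene carbon to the formaldehyde oxygen. No bond is gone outright in the drawing. O7-C4 drops to a single bond, C2-C3 drops to a single bond, C1-O5 drops to a single bond, and C4-C2 rises to a double bond. In the ring, C1 is a methylene between O5 and O7, and O10 stands outside the ring on C3. By reaction energy is meant the difference between the separate, relaxed molecules of the two sides; electronic energies in the gas phase are used throughout; both levels are run on one set of geometries, from B3LYP-D3(BJ)/def2-SVP. The reaction energy of this step is -38.6 kcal/mol at B3LYP-D3(BJ)/def2-SVP, -31.2 kcal/mol at B3LYP-D3(BJ)/def2-TZVP: a shift of +7.4 kcal/mol. Over 473 counted steps of this class, the same change of level shifts the reaction energy by +7.6 kcal/mol in the median, by +6.4 kcal/mol to +9.2 kcal/mol in eight of ten; this step, one of those counted, lies inside that span. Given a further step of the class, the reaction energy at B3LYP-D3(BJ)/def2-TZVP is estimated as the one at B3LYP-D3(BJ)/def2-SVP plus 7.6 kcal/mol; the margin is 1.6 kcal/mol, that span's farthest reach from its median; it is the shift's spread that the margin measures: how near either level comes to the true value is another matter. On this step: -38.6 kcal/mol plus 7.6 kcal/mol gives -31.0 kcal/mol; at B3LYP-D3(BJ)/def2-TZVP the calculation gives -31.2 kcal/mol, a gap of 0.2 kcal/mol, inside the margin. With the geometries unchanged, a better level, ωB97M-V/def2-TZVP, gives this step a reaction energy of -37.3 kcal/mol.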